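Two bonds have to break in `C[C@H]1[C@H](Cl)[C@@H:7]2[C:6](=O)[O:4][C@H:5]1[CH:1]=[CH:2]2>>O=[C:6]=[O:4].C[C@H]1[C@H](Cl)[CH:7]=[CH:2][CH:1]=[CH:5]1`: C7-C6 and C5-O4. Both tie the carbon dioxide unit to the carbon ring. The step drawn here, read from left to right, is a retro-Diels-Alder loss of carbon dioxide from the bicyclic adduct of a 2-pyrone and an alkene.

Now read the two sides against each other. C6 already carries a carbonyl oxygen, and O4-C6 rises to a double bond. The six-membered carbon ring keeps its methyl group and its chlorine. In that ring, C7-C2 rises to a double bond, C1-C5 rises to a double bond, and C2-C1 drops to a single bond. As a synthetic chemist, I want two plain answers about this bicyclic adduct. How high is the barrier to losing carbon dioxide? What does the reaction energy come to? A third question concerns the method: how far do those answers differ from one level of theory to the next?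

The saddle point and the minima on both sides were optimised at B3LYP-D3(BJ)/def2-SVP in the gas phase. Unless the sentence names something else, read every energy as electronic energy at B3LYP-D3(BJ)/def2-SVP in the gas phase and every barrier as measured from the reactant at its lowest located minimum. On those structures, carbon dioxide leaves over a 32.1 kcal/mol barrier above the reactant at its lowest located minimum, in electronic energy at B3LYP-D3(BJ)/def2-SVP in the gas phase. For the complete step there is a reaction energy that comes to -3.7 kcal/mol between the separate, relaxed molecules of the two sides, in electronic energy at B3LYP-D3(BJ)/def2-SVP in the gas phase.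

Every other level here is a single-point energy on those optimised structures, and the atoms stay put. Begin with the same basis set and B3LYP/def2-SVP. Here the step needs a 32.4 kcal/mol barrier above the reactant at its lowest located minimum, in electronic energy at B3LYP/def2-SVP//B3LYP-D3(BJ)/def2-SVP in the gas phase. Its companion figure is a reaction energy that comes to -9.9 kcal/mol between the separate, relaxed molecules of the two sides, in electronic energy at B3LYP/def2-SVP//B3LYP-D3(BJ)/def2-SVP in the gas phase. Set against B3LYP-D3(BJ)/def2-SVP, B3LYP/def2-SVP//B3LYP-D3(BJ)/def2-SVP moves the barrier, counted from the reactant at its lowest located minimum, by 0.3 kcal/mol: the two values count as about the same; both barriers are in electronic energy in the gas phase.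

Next comes one change of basis set, to B3LYP-D3(BJ)/6-31G(d). The step now shows a 31.6 kcal/mol barrier above the reactant at its lowest located minimum, in electronic energy at B3LYP-D3(BJ)/6-31G(d)//B3LYP-D3(BJ)/def2-SVP in the gas phase. Beside that stands a reaction energy that comes to -2.3 kcal/mol between the separate, relaxed molecules of the two sides, in electronic energy at B3LYP-D3(BJ)/6-31G(d)//B3LYP-D3(BJ)/def2-SVP in the gas phase. Set against B3LYP-D3(BJ)/def2-SVP, B3LYP-D3(BJ)/6-31G(d)//B3LYP-D3(BJ)/def2-SVP moves the barrier, counted from the reactant at its lowest located minimum, by 0.5 kcal/mol: the two values count as about the same; both barriers are in electronic energy in the gas phase.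

Two levels with other functionals remain. M06-2X/6-311+G(d,p) has its own basis set, and ωB97X-D/def2-SVP keeps the basis set of the optimisation. What does each say about the same saddle point? The first of these two gives a 39.0 kcal/mol barrier above the reactant at its lowest located minimum, in electronic energy at M06-2X/6-311+G(d,p)//B3LYP-D3(BJ)/def2-SVP in the gas phase. For the complete step it gives a reaction energy that comes to -3.1 kcal/mol between the separate, relaxed molecules of the two sides, in electronic energy at M06-2X/6-311+G(d,p)//B3LYP-D3(BJ)/def2-SVP in the gas phase. Set against B3LYP-D3(BJ)/def2-SVP, M06-2X/6-311+G(d,p)//B3LYP-D3(BJ)/def2-SVP raises the barrier, counted from the reactant at its lowest located minimum, by 6.9 kcal/mol; both barriers are in electronic energy in the gas phase. The second gives a 39.4 kcal/mol barrier above the reactant at its lowest located minimum, in electronic energy at ωB97X-D/def2-SVP//B3LYP-D3(BJ)/def2-SVP in the gas phase. Its figure for the complete step is a reaction energy that comes to -0.6 kcal/mol between the separate, relaxed molecules of the two sides, in electronic energy at ωB97X-D/def2-SVP//B3LYP-D3(BJ)/def2-SVP in the gas phase. Set against B3LYP-D3(BJ)/def2-SVP, ωB97X-D/def2-SVP//B3LYP-D3(BJ)/def2-SVP raises the barrier, counted from the reactant at its lowest located minimum, by 7.3 kcal/mol; both barriers are in electronic energy in the gas phase.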